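One bond has to form and one has to break in `C[Si](C)(C)O/[C:1](=[CH:9]/[C:6](C)=[O:4])[CH3:2]>>C[Si](C)(C)O[C:1](/[CH:9]=[C:6](/C)[OH:4])=[CH2:2]`: H2-O4 forms and H2-C2 breaks. As drawn, from left to right, this step is a [1,5] sigmatropic shift of hydrogen from a methyl group, cis to the carbonyl group, to the oxygen of an enone or enal, giving a dienol.

Which atom gives up the hydrogen? C2, the methyl carbon attached to C1. Where does the hydrogen land? On O4, the carbonyl oxygen at the far end of the chain. Now walk along that chain with me, from C2 through C1, C9 and C6 to O4. What do the two drawings tell you about the bonds in between? C2-C1 rises to a double bond, C1-C9 drops to a single bond, C9-C6 rises to a double bond, and C6-O4 drops to a single bond. And the trimethylsilyloxy group on C1? You find it on both sides of the arrow, attached to the same carbon.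

So much for the structures. The saddle point and the minima on both sides were optimised at B3LYP-D3(BJ)/def2-SVP, in gas phase, and every other level you meet today is a single point on those structures. That leaves three open questions. How high is the barrier of this step? How much does that number differ from level to level? And what lies between the two minima at each level?

Energies are given in electronic energy at B3LYP-D3(BJ)/def2-SVP in the gas phase and a barrier is counted from the minimum at the reactant end of the path, unless something else is named.

Let us take the shifts before the barriers, in this order: basis set, then functional, then both at once. Start with a change of basis set alone: going from B3LYP-D3(BJ)/def2-SVP to B3LYP-D3(BJ)/6-31G(d)//B3LYP-D3(BJ)/def2-SVP, in electronic energy in the gas phase, raises the barrier, counted from the minimum at the reactant end of the path, by 3.3 kcal/mol. Now take a change of functional on the same basis set: going from B3LYP-D3(BJ)/def2-SVP to ωB97X-D/def2-SVP//B3LYP-D3(BJ)/def2-SVP, in electronic energy in the gas phase, raises the barrier, counted from the minimum at the reactant end of the path, by 1.7 kcal/mol. Finally, change functional and basis set at once: going from B3LYP-D3(BJ)/def2-SVP to M06-2X/def2-TZVP//B3LYP-D3(BJ)/def2-SVP, in electronic energy in the gas phase, raises the barrier, counted from the minimum at the reactant end of the path, by 2.1 kcal/mol.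

What, then, are the barriers themselves? The calculation opens with a barrier that comes to 26.2 kcal/mol in electronic energy above the minimum at the reactant end of the path at B3LYP-D3(BJ)/def2-SVP in the gas phase. Next in our order comes a barrier that comes to 29.5 kcal/mol in electronic energy above the minimum at the reactant end of the path at B3LYP-D3(BJ)/6-31G(d)//B3LYP-D3(BJ)/def2-SVP in the gas phase. After the change of functional, you have a barrier that comes to 27.9 kcal/mol in electronic energy above the minimum at the reactant end of the path at ωB97X-D/def2-SVP//B3LYP-D3(BJ)/def2-SVP in the gas phase. Our list closes with a barrier that comes to 28.3 kcal/mol in electronic energy above the minimum at the reactant end of the path at M06-2X/def2-TZVP//B3LYP-D3(BJ)/def2-SVP in the gas phase.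

Now turn to the far end of the path, where the former H2 sits on O4 and the hydroxyl group stands on C6. What separates the two minima? Write down a reaction energy of 13.7 kcal/mol in electronic energy between the minima at the two ends of the path at B3LYP-D3(BJ)/def2-SVP in the gas phase. Beside it goes a reaction energy of 16.8 kcal/mol in electronic energy between the minima at the two ends of the path at B3LYP-D3(BJ)/6-31G(d)//B3LYP-D3(BJ)/def2-SVP in the gas phase. The third entry is a reaction energy of 14.0 kcal/mol in electronic energy between the minima at the two ends of the path at ωB97X-D/def2-SVP//B3LYP-D3(BJ)/def2-SVP in the gas phase. The fourth entry is a reaction energy of 10.4 kcal/mol in electronic energy between the minima at the two ends of the path at M06-2X/def2-TZVP//B3LYP-D3(BJ)/def2-SVP in the gas phase.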